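Let us start at the reactant end, with both partners intact. On the left of the board we have `COC(=O)[C:5](C#N)=[N+:6]=[N-:8]`. C5 carries a methyl ester group and a cyano group, and it is drawn with a double bond to N6, which bears the formal positive charge. N8, at the end of the chain, bears the formal negative charge. On the right we have `COC(=O)[CH:1]=[CH2:7]`, an alkene in which C1 holds the ester group and C7 is the plain methylene end.

The product is `COC(=O)[C@@:5]1(C#N)[N:6]=[N:8][C@H:1](C(=O)OC)[CH2:7]1`. We read the ring off the drawing: C5, N6, N8, C1, C7 and back to C5, five members. So two bonds form. C5-C7 forms between the substituted carbon of one partner and the methylene end of the other. N8-C1 forms between the terminal nitrogen and the ester-bearing carbon. Inside the partners, C5-N6 drops to a single bond, and C7-C1 drops to a single bond as well. At the transition state the reacting atoms form a ring of five atoms.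

What do we want to know? How high is the climb? Where on the path does the transition state lie? How long are the two new contacts at each place where we stop, and how much bond order do they carry?

Two conventions, then we walk. For energies: unless something else is named, an energy here is an electronic energy at B3LYP-D3(BJ)/def2-SVP in the gas phase, and a barrier is counted from the complex of the two partners. For the bonds: bond orders are Wiberg bond orders in the IAO basis.

Our opening stop is on the way up, and what we look at there is the pair of contacts that close the ring, carbon to carbon on one side and nitrogen to carbon on the other. In the calculation, 23% into the stretch of the path in which the bonds change, the electronic energy at B3LYP-D3(BJ)/def2-SVP in the gas phase stands at 20.9 kcal/mol above the complex of the two partners; C5-C7 is 2.36 Å long (bond order 0.17), N8-C1 is 2.39 Å long (0.14).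

Next we ask where the top is. The computed path says that the transition state lies at 43% of the stretch of the path in which the bonds change. We keep our eyes on the same two contacts: 43% into the stretch of the path in which the bonds change, the electronic energy at B3LYP-D3(BJ)/def2-SVP in the gas phase stands at 24.7 kcal/mol above the complex of the two partners; C5-C7 is 2.14 Å long (bond order 0.40), N8-C1 is 2.20 Å long (0.33). By that measure, judged by how far the bond changes have come, the transition state is early.

Now the height itself. For the climb the calculation gives a barrier of 24.7 kcal/mol in electronic energy above the complex of the two partners at B3LYP-D3(BJ)/def2-SVP in the gas phase. On the same geometries, the second method returns a barrier of 25.9 kcal/mol in electronic energy above the complex of the two partners at ωB97M-V/def2-TZVP//B3LYP-D3(BJ)/def2-SVP in the gas phase.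

Then the question of how the two new bonds are placed along the path. We take each bond by its own midpoint. On the carbon side, C5-C7 reaches half of its change at 48% of the stretch of the path in which the bonds change. On the nitrogen side, N8-C1 reaches half of its change at 54% of that stretch. As for the overall form, the path runs in one stage.

That leaves the product end. What we check there is whether the two ring-closing contacts have the lengths of ordinary bonds, and where the energy stands relative to our zero. At the end of the walk, 100% into the stretch of the path in which the bonds change, the electronic energy at B3LYP-D3(BJ)/def2-SVP in the gas phase stands at 4.3 kcal/mol below the complex of the two partners; C5-C7 is 1.58 Å long (bond order 0.93), N8-C1 is 1.59 Å long (0.90).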